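The bonds that have to be made and broken can be read from the labelled reaction `CO/[CH:2]=[CH:5]/[CH2:3][CH2:7]/[CH:9]=[CH:8]/C>>CO[C@H:2]([C@@H:8](C)[CH:9]=[CH2:7])[CH:5]=[CH2:3]`. The step drawn here, read from left to right, is a Cope rearrangement. The bond C8-C2 has to be made and the bond C7-C3 has to be broken: one bond forms and one breaks. The reacting atoms lie along one open chain in the order C2, C5, C3, C7, C9, C8. The double bonds C5-C2 and C8-C9 stand at the two ends of this stretch, and both are drawn trans. Between them, C3 and C7 are methylene carbons joined by the single bond C7-C3, and each bears two hydrogens and no other substituent. C2 carries one hydrogen and a methoxy group, bound through its oxygen. C5 carries one hydrogen and is bonded to C3. C9 carries one hydrogen and is bonded to C7. C8 carries one hydrogen and a methyl group. The two atoms to be joined, C2 and C8, are the two substituted ends of the stretch. At the saddle point the six reacting atoms form a ring, and its shape is a chair. C5-C2 drops to a single bond and C3-C5 rises to a double bond. On the other side, C8-C9 drops to a single bond and C9-C7 rises to a double bond. The product holds the new bond C8-C2 between two drawn stereocentres: C2 now bears a hydrogen, the methoxy group and a vinyl group ending in the methylene C3, and C8 bears a hydrogen, the methyl group and a vinyl group ending in the methylene C7. Counted from the reactant at its lowest located minimum: electronic energies, gas phase, geometries from B3LYP-D3(BJ)/def2-SVP throughout. This step's barrier reads 40.3 kcal/mol at M06-2X/def2-TZVP and 42.3 kcal/mol at ωB97M-V/def2-TZVP, a move by +2.0 kcal/mol. Of its class 506 steps are computed alike: for them that move has a median of +2.2 kcal/mol, and eight of ten lie between +1.8 kcal/mol and +2.8 kcal/mol: this step lies inside that span. A next step of this class computed alike: its barrier at M06-2X/def2-TZVP plus the class's median, give or take 0.6 kcal/mol, is what to expect at ωB97M-V/def2-TZVP: it held in eight of ten or more of these steps. This step's own sum, 42.5 kcal/mol, misses its barrier at ωB97M-V/def2-TZVP by 0.2 kcal/mol: within the allowance.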